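A: Across this step every bond stays in place, every ring stays whole, and the drawing of the end is the drawing of the start.

B: The calculation used OrbMol v2, a neural network potential.

A: Take `COc1cccc(-c2cn[c:6]([NH:2][C:1]([c:3]3ccc(F)cc3)=[O:4])n2C)c1`, molecule A: C1 carries a fluorophenyl ring and the oxygen O4, while N2 holds H2 and reaches an imidazole ring through C6. That ring also bears a methyl group on a ring nitrogen, and a methoxyphenyl group sits on the ring carbon next to that nitrogen.

B: Beside it stands `O=c1c2ccccc2[o:7][c:10]([C:8]([NH:11][c:9]2sc3cc(OC(F)(F)F)ccc3[n:14]2)=[O:12])[cH:15]1`, molecule B: C8 carries O12 and sits on C10 of a chromone, whose ring oxygen O7 is bonded to C10, while N11 holds H11 and reaches a benzothiazole through C9. C15 lies next to C10 and leads to the ring ketone, and the benzothiazole bears a trifluoromethoxy group on its benzene ring.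

A: In each the step is a rotation about the carbon-nitrogen bond of an N-aryl amide.

B: The axis looks alike in both drawings: a carbonyl carbon, a nitrogen holding a hydrogen, and on that nitrogen a ring carbon bonded to a ring nitrogen.

A: The neighbours differ. C6 sits between ring nitrogens, C9 between sulfur and N14. On the carbonyl side, C1 meets a benzene ring, and C8 meets a ring with O7 next to C10.

B: Walk me through molecule A.

A: At the start C6 of molecule A stands on the side of O4, and at the end H2 does. At the start C1-N2 of molecule A is 1.37 Å, at the saddle point 1.45 Å, at the end 1.38 Å. The group joined through C1-C3 of molecule A turns as well.

B: Barriers start at the first minimum and are given as gas-phase electronic energy.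

A: The turn demands a climb of 13.8 kcal/mol to the saddle point for molecule A.

B: Each barrier comes from one starting conformer only.

A: Start and end of molecule A differ by 0.3 kcal/mol and count as level.

B: Now the chromone amide. Where do the ends of the axis go?

A: At the start C9 of molecule B stands on the side of O12, and at the end H11 does. The torsion angle O12-C8-N11-H11 of molecule B reads 74° at the saddle point, against about 180° at the start and about 15° at the end. The torsion angle O12-C8-N11-C9 of molecule B reads -67° at the saddle point, against about 0° at the start and about -165° at the end. At the saddle point C9 and H11 of molecule B straddle the carbonyl plane and lean toward O12.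

B: And the axis itself, with N11 and O12 beside it?

A: At the saddle point C8-N11 of molecule B comes to 1.44 Å; it is 1.36 Å at the start and 1.38 Å at the end. The sum of the three bond angles at N11 of molecule B is 360° at the start, about 350° at the saddle point and 360° at the end. C8-O12 of molecule B is 1.21 Å at the start, 1.20 Å at the saddle point and 1.21 Å at the end.

B: What becomes of H11 and the ring oxygen?

A: The distance H11···O7 of molecule B is 2.2 Å at the start, 3.2 Å at the saddle point and 3.7 Å at the end.

B: Do the rings on either side take part?

A: At the start the twist about N11-C9 (zero when flat) of molecule B is about 0°, at the saddle point about 25°, at the end about 25°. The twist about C8-C10 (zero when flat) of molecule B reads about 5° at the saddle point, against about 0° at the start and about 45° at the end. C8-C10 of molecule B turns as well on the way.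

B: And on the energy side?

A: The tally reads a barrier of 19.9 kcal/mol for molecule B and 11.7 kcal/mol for the reverse step of molecule B. The step of molecule B ends 8.2 kcal/mol above its start.

B: Set the two climbs side by side for me.

A: Molecule A passes over a barrier 6.1 kcal/mol lower than that of molecule B.

B: Does that gap belong to the axis alone?

A: The molecules differ far from the axis too, and the barriers include those differences.

B: How many routes over the top went into these figures?

A: In each molecule one way over the top was computed, and more may exist.

B: And what taught the calculation?

A: The potential learned from ωB97M-V/def2-TZVPD.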